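As drawn in `COc1ccc(/[CH:6]=[CH:1]/[CH2:2][N:8]=[N+:7]=[N-:5])cc1>>COc1ccc([C@H:6]([CH:1]=[CH2:2])[N:5]=[N+:7]=[N-:8])cc1`, a para-methoxyphenyl group and one hydrogen sit on C6, which is double-bonded to C1, and C1 carries one hydrogen and the methylene carbon C2. The azide group hangs from C2 through N8, and its three nitrogens run N8, N7, N5, with the formal positive charge on N7 and the formal negative charge on the terminal atom N5. The step drawn here, read from left to right, is a [3,3]-sigmatropic shift of an allylic azide (Winstein rearrangement). N5-C6 forms, joining the terminal nitrogen to the aryl-bearing carbon, and N8-C2 breaks at the methylene end. The C1-C6 bond drops to a single bond, and C2-C1 rises to a double bond. In the product, an isomer of the reactant, C6 bears the aryl ring, one hydrogen, a vinyl group and the azide through N5, and it is drawn as a stereocentre of one configuration; C2 is a terminal methylene end, and N8 is now the terminal nitrogen of the azide. Measured from the reactant at its lowest located minimum, the two barriers share one level, B3LYP-D3(BJ)/def2-SVP in the gas phase, which also gave geometries and harmonic frequencies; in this class one molecule passes through the saddle point. The energy that vibrations keep at absolute zero, the zero-point energy, differs between starting point and saddle point: that difference is added to the electronic barrier. A correction of -1.5 kcal/mol leads from this step's barrier of 24.6 kcal/mol in electronic energy to 23.1 kcal/mol with zero-point energy. 71 steps counted for the class: a median correction of -1.4 kcal/mol, four in five between -1.6 kcal/mol and -1.1 kcal/mol; this step's correction lies inside that range. With 1.4 kcal/mol taken off, the electronic barrier met the barrier with zero-point energy within 0.3 kcal/mol in at least four of five counted steps; the same serves for a further step of the class. What the median correction gives here, 23.2 kcal/mol, misses the computed 23.1 kcal/mol by 0.1 kcal/mol: inside the margin.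

How often such an estimate holds was counted on some computed cases of the class; for further cases it may hold less often.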